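How high is the barrier of this step, and how much does that number depend on the level of theory?

Begin with the groups on the reacting atoms, in the reaction as drawn: `CC[S@:4](=O)COC.C[C:7](=[O:2])[O:1][OH:6]>>CC[S@:4](=O)(COC)=[O:6].C[C:7]([OH:2])=[O:1]`. On the left, the sulfur S4 carries an ethyl group, a methoxymethyl group and one oxygen. In the peracid, C7 carries a methyl group and the doubly bonded O2. Its single bond runs to O1, O1 is joined to O6, and O6 bears H6. Now compare the two sides. S4-O6 forms and H6-O2 forms; O6-H6 breaks and O6-O1 breaks. On the acid side, O1-C7 rises to a double bond and C7-O2 drops to a single bond.

As drawn, from left to right, this step is an oxidation of a sulfoxide to a sulfone by a peracid. The barrier is computed for the neutral sulfoxide and the neutral peracid in the gas phase, so it gives no rate, and this step alone does not show how a sulfoxide compares with its sulfide.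

The saddle point and the minima on both sides were optimised at B3LYP-D3(BJ)/def2-SVP. Every other level in this answer is a single point on those geometries. What does going from the geometry's own level to each of the others do to the barrier? How high does the barrier stand at each level? And what does the reaction energy come to?

One convention comes before any energy: read every energy as electronic energy at B3LYP-D3(BJ)/def2-SVP in the gas phase unless the sentence names something else, and every barrier as measured from the separated molecules.

Take the shifts one level at a time. For the first single point, from B3LYP-D3(BJ)/def2-SVP to M06-2X/def2-TZVP//B3LYP-D3(BJ)/def2-SVP the barrier, counted from the separated molecules, rises by 15.9 kcal/mol; both barriers are in electronic energy in the gas phase. Next comes another functional with that basis set: from B3LYP-D3(BJ)/def2-SVP to PBE0-D3(BJ)/def2-TZVP//B3LYP-D3(BJ)/def2-SVP the barrier, counted from the separated molecules, rises by 5.5 kcal/mol; both barriers are in electronic energy in the gas phase. A third functional keeps the basis set again: from B3LYP-D3(BJ)/def2-SVP to ωB97M-V/def2-TZVP//B3LYP-D3(BJ)/def2-SVP the barrier, counted from the separated molecules, rises by 12.6 kcal/mol; both barriers are in electronic energy in the gas phase. The last two levels share one functional and differ in basis set. With the first of them, from B3LYP-D3(BJ)/def2-SVP to ωB97X-D/6-311+G(d,p)//B3LYP-D3(BJ)/def2-SVP the barrier, counted from the separated molecules, rises by 9.5 kcal/mol; both barriers are in electronic energy in the gas phase. With the second, from B3LYP-D3(BJ)/def2-SVP to ωB97X-D/def2-TZVP//B3LYP-D3(BJ)/def2-SVP the barrier, counted from the separated molecules, rises by 11.7 kcal/mol; both barriers are in electronic energy in the gas phase.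

How high, then, does the saddle point stand at each level? On the geometries optimised at B3LYP-D3(BJ)/def2-SVP, the saddle point's and those of the minima on both sides, the barrier in electronic energy above the separated molecules in the gas phase comes to 4.2 kcal/mol at B3LYP-D3(BJ)/def2-SVP, 20.1 kcal/mol at M06-2X/def2-TZVP, 9.7 kcal/mol at PBE0-D3(BJ)/def2-TZVP, 16.8 kcal/mol at ωB97M-V/def2-TZVP, 13.7 kcal/mol at ωB97X-D/6-311+G(d,p) and 15.9 kcal/mol at ωB97X-D/def2-TZVP.

Now the energy of the whole step, with the levels in the same order. The calculation opens the series with a reaction energy in electronic energy between the separate, relaxed molecules of the two sides at B3LYP-D3(BJ)/def2-SVP in the gas phase that comes to -54.1 kcal/mol. Next in the series stands a reaction energy in electronic energy between the separate, relaxed molecules of the two sides at M06-2X/def2-TZVP//B3LYP-D3(BJ)/def2-SVP in the gas phase that comes to -70.8 kcal/mol. Then comes a reaction energy in electronic energy between the separate, relaxed molecules of the two sides at PBE0-D3(BJ)/def2-TZVP//B3LYP-D3(BJ)/def2-SVP in the gas phase that comes to -72.2 kcal/mol. The series continues with a reaction energy in electronic energy between the separate, relaxed molecules of the two sides at ωB97M-V/def2-TZVP//B3LYP-D3(BJ)/def2-SVP in the gas phase that comes to -71.5 kcal/mol. It closes with a reaction energy in electronic energy between the separate, relaxed molecules of the two sides at ωB97X-D/6-311+G(d,p)//B3LYP-D3(BJ)/def2-SVP in the gas phase that comes to -59.6 kcal/mol and a reaction energy in electronic energy between the separate, relaxed molecules of the two sides at ωB97X-D/def2-TZVP//B3LYP-D3(BJ)/def2-SVP in the gas phase that comes to -72.9 kcal/mol.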